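Start with the carbon-carbon bond that forms and the palladium contacts that give way in this step: `[Pd:4]<-1(<-[P:5](C)(C)C)(<-[CH:6](C(=O)OC)=[CH2:2]1)([Br:1])[c:3]1c([C@H](c2ncccc2)CCCN(C)C)cccc1>>[Pd:4]1(<-[c:3]2(ccccc2[C@H](c2ncccc2)CCCN(C)C)[CH2:2][C@H:6]1C(OC)=O)(<-[P:5](C)(C)C)[Br:1]`. As drawn, C3-C2 forms, Pd4-C2 breaks and Pd4-C3 loosens. What happens here is an insertion of an alkene into a bond between palladium and an aryl carbon. Pd4 holds the aryl carbon C3 and, side-on, the alkene carbons C6 and C2, with a methyl ester on C6. Energies and structures rest on a neural network potential named OrbMol v2. The aryl ring carries, on the carbon beside C3, a side chain with a pyridine ring and a dimethylamino group. The ligands on Pd4 at the start include trimethylphosphine and bromide. At the start C3 stands across Pd4 from Br1, at the end C6 from P5, and no rearranged form was calculated. At the start the alkene already lies in the plane of the other ligands, and the cost of turning it from an upright form is not counted. C3 stays on Pd4 at the end in a looser hold, drawn as an arrow.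

The forecaster had the structures, the type of step, the method and a remark on the start, and no number. The forecaster read the aryl carbon as sitting opposite the bromide and the alkene as sitting beside it, opposite the phosphine, and judged that no ligand had to rearrange and that the alkene needed only a slight turn to bring C2 towards C3. The aryl group was thought to attack the unsubstituted, electrophilic end at C2, leaving the metal on C6, which carries the ester and gains a stabilised, enolate-like bond to the metal. Against this, the complex was neutral, which made the metal less electrophilic than in a cationic analogue, and the ortho substituent twisted the ring and added some crowding, so the forecaster settled on a middling barrier. Turning a metal-aryl bond and an alkene pi bond into a carbon-carbon sigma bond and a metal-alkyl bond looked clearly downhill, yet the gain seemed limited, as the vacated site was filled only by a weak side-on contact from the ring through C3. The saddle point was pictured as slightly early, given the downhill step and the activated alkene, with Pd4-C3 stretching only a little as the aryl carbon stayed attached while migrating.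

Now the calculation, beginning with the forming bond. In the starting form C3-C2 is 2.69 Å, at the top of the barrier 1.95 Å, in the final form 1.53 Å. In the starting form Pd4-C3 is 2.02 Å, at the top of the barrier 2.12 Å. Pd4-C2 goes from 2.38 Å through 2.35 Å at the top of the barrier to 2.71 Å. C6-C2 is 1.35 Å in the starting form, 1.43 Å at the top of the barrier and 1.52 Å in the final form. Pd4-C6 is 2.11 Å at the top of the barrier and 2.05 Å in the final form. Pd4-P5 is 2.27 Å in the starting form, 2.32 Å at the top of the barrier and 2.40 Å in the final form. Pd4-Br1 stands at 2.48 Å at the top of the barrier, against 2.55 Å in the starting form and 2.45 Å in the final form. Set the saddle point against the forecast. The guess for C3-C2 at the transition state, 2.05 Å, turned out 0.10 Å too long. The forecast of 2.09 Å for Pd4-C3 at the transition state proved 0.03 Å too short. OrbMol v2 imitates ωB97M-V/def2-TZVPD; a small network trained at this level on similar steps corrected the electronic energies. The energies come next. Barriers are counted from the first minimum, as gas-phase electronic energy. The insertion faces an activation barrier of 10.9 kcal/mol. The path was traced from one initial conformer. For the barrier the guess stood at 16.0 kcal/mol, 5.1 kcal/mol too high. Counted from the start, the final form is 5.9 kcal/mol lower. The forecast of -11.0 kcal/mol for end minus start was 5.1 kcal/mol too low. That leaves a return barrier of 16.8 kcal/mol.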